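`COC(OC)[Si:4](C)(C)[CH2:3][C:9]#[N:6]`

Question: for the step drawn below, what barrier and what reaction energy does each level of theory give, and how far does each barrier differ from the barrier at the level of the geometry?

On Si4 sit two methyl groups and a dimethoxymethyl group, and its fourth bond goes to C3 in the reaction `COC(OC)[Si:4](C)(C)[CH2:3][C:9]#[N:6]>>COC(OC)[Si:4](C)(C)[N:6]=[C:9]=[CH2:3]`. C3 is a methylene carbon with two hydrogens, and it stands next to C9, the carbon of the cyano group, whose other end is N6. Silicon thus starts on one end of the three-atom chain C3, C9, N6 and ends on the other. The three groups on Si4 stay in place throughout, and the methylene end keeps its two hydrogens. Si4-C3 breaks and Si4-N6 forms. In the drawing, C3-C9 rises to a double bond, while C9-N6, triple on the left, is double on the right.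

The step drawn here, read from left to right, is a 1,3 shift of silicon from carbon to nitrogen in alpha-silyl nitriles.

The saddle point and the minima on both sides were optimised at B3LYP-D3(BJ)/def2-SVP. Every other level here is a single point on those structures. Two questions are open. How high is the saddle point above the reactant, and what separates reactant from product in energy? And how far do those numbers differ from one level to the next?

For all that comes, energies are given in electronic energy at B3LYP-D3(BJ)/def2-SVP in the gas phase and a barrier is counted from the reactant at its lowest located minimum, unless something else is named. The calculation finds a 53.2 kcal/mol barrier above the reactant at its lowest located minimum, in electronic energy at B3LYP-D3(BJ)/def2-SVP in the gas phase. For the step as a whole it has a reaction energy of 8.3 kcal/mol between the reactant and the product, each at its lowest located minimum, in electronic energy at B3LYP-D3(BJ)/def2-SVP in the gas phase.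

Two of the remaining levels share a functional and differ in basis set, so they are best taken as a pair. The first of the pair gives a 52.5 kcal/mol barrier above the reactant at its lowest located minimum, in electronic energy at M06-2X/6-311+G(d,p)//B3LYP-D3(BJ)/def2-SVP in the gas phase. Between the two ends of the step it has a reaction energy of 11.2 kcal/mol between the reactant and the product, each at its lowest located minimum, in electronic energy at M06-2X/6-311+G(d,p)//B3LYP-D3(BJ)/def2-SVP in the gas phase. Set against the level of the geometry, from B3LYP-D3(BJ)/def2-SVP to M06-2X/6-311+G(d,p)//B3LYP-D3(BJ)/def2-SVP the barrier, counted from the reactant at its lowest located minimum, moves by 0.7 kcal/mol: the two values count as about the same; both barriers are in electronic energy in the gas phase.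

The second of the pair yields a 49.8 kcal/mol barrier above the reactant at its lowest located minimum, in electronic energy at M06-2X/def2-TZVP//B3LYP-D3(BJ)/def2-SVP in the gas phase. For the two ends it has a reaction energy of 8.4 kcal/mol between the reactant and the product, each at its lowest located minimum, in electronic energy at M06-2X/def2-TZVP//B3LYP-D3(BJ)/def2-SVP in the gas phase. Here from B3LYP-D3(BJ)/def2-SVP to M06-2X/def2-TZVP//B3LYP-D3(BJ)/def2-SVP the barrier, counted from the reactant at its lowest located minimum, falls by 3.4 kcal/mol; both barriers are in electronic energy in the gas phase.

What does another functional give? The next single point has a 49.5 kcal/mol barrier above the reactant at its lowest located minimum, in electronic energy at PBE0-D3(BJ)/def2-TZVP//B3LYP-D3(BJ)/def2-SVP in the gas phase. Its value for the two ends is a reaction energy of 7.9 kcal/mol between the reactant and the product, each at its lowest located minimum, in electronic energy at PBE0-D3(BJ)/def2-TZVP//B3LYP-D3(BJ)/def2-SVP in the gas phase. In this case from B3LYP-D3(BJ)/def2-SVP to PBE0-D3(BJ)/def2-TZVP//B3LYP-D3(BJ)/def2-SVP the barrier, counted from the reactant at its lowest located minimum, falls by 3.7 kcal/mol; both barriers are in electronic energy in the gas phase.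

One level remains, and it gives a 56.0 kcal/mol barrier above the reactant at its lowest located minimum, in electronic energy at ωB97X-D/6-311+G(d,p)//B3LYP-D3(BJ)/def2-SVP in the gas phase. The two ends of the step stand apart by a reaction energy of 12.0 kcal/mol between the reactant and the product, each at its lowest located minimum, in electronic energy at ωB97X-D/6-311+G(d,p)//B3LYP-D3(BJ)/def2-SVP in the gas phase. Finally, from B3LYP-D3(BJ)/def2-SVP to ωB97X-D/6-311+G(d,p)//B3LYP-D3(BJ)/def2-SVP the barrier, counted from the reactant at its lowest located minimum, rises by 2.8 kcal/mol; both barriers are in electronic energy in the gas phase.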